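`CO[c:3]1o[cH:7][cH:1][cH:8]1.Fc1c(F)c(F)c(C[CH:5]=[O:4])c(F)c1F`

Let us look at what is on the board. C3 of the furan carries the methoxy group and is bonded to the ring oxygen and to C8. C7, on the other side of that oxygen, carries only hydrogen and is bonded to C1. In the other molecule, C5 is the aldehyde carbon, double-bonded to O4, and a methylene on C5 leads to a pentafluorophenyl ring.

We write the step out in full: `CO[c:3]1o[cH:7][cH:1][cH:8]1.Fc1c(F)c(F)c(C[CH:5]=[O:4])c(F)c1F>>CO[C@@:3]12O[C@@H:7]([CH:1]=[CH:8]1)[O:4][C@H:5]2Cc1c(F)c(F)c(F)c(F)c1F`.

As drawn, from left to right, this step is a hetero-Diels-Alder reaction of a diene with a heterodienophile.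

Reading the drawing, C3-C5 forms and C7-O4 forms. C8-C1 rises to a double bond, while C3-C8, C1-C7 and C5-O4 each drop to a single bond. The ring oxygen ends up as a bridge between C3 and C7. The saddle point we are discussing is endo, and its reacting atoms form a ring of six atoms.

How hard should this climb be from the structures alone? The forecaster reasoned that the furan had to give up the stabilisation of its ring. It also reasoned that the carbonyl pi bond was strong and that a carbonyl was a poor partner with no acid catalyst present. And where should the step end? The forecaster reasoned that two sigma bonds replacing two pi bonds would favour the adduct. It thought that the lost ring stabilisation and the bridged skeleton would eat much of that gain. The forecaster expected a downhill reaction.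

Now we need a convention for the board: here the level is ωB97M-V/def2-TZVP//B3LYP-D3(BJ)/def2-SVP in the gas phase, energies are told in electronic energy and a barrier is measured from the separated molecules, save where something else is named.

For the climb to the saddle point, the calculation has a 22.6 kcal/mol barrier at ωB97M-V/def2-TZVP//B3LYP-D3(BJ)/def2-SVP in the gas phase, in electronic energy, above the separated molecules.

The blind forecast of 26.0 kcal/mol for the barrier in electronic energy above the separated molecules at ωB97M-V/def2-TZVP//B3LYP-D3(BJ)/def2-SVP in the gas phase proved 3.4 kcal/mol too high.

Let us walk from this bare number through the other kinds of energy. The first correction is vibrational, and going from electronic energy to electronic energy with zero-point energy at B3LYP-D3(BJ)/def2-SVP in the gas phase raises the barrier, counted from the separated molecules, by 1.8 kcal/mol. On our working scale that entry reads as a 24.4 kcal/mol barrier at ωB97M-V/def2-TZVP//B3LYP-D3(BJ)/def2-SVP in the gas phase, in electronic energy with zero-point energy, above the separated molecules.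

The enthalpy of activation is the heat term of the climb: electronic energy plus zero-point and thermal corrections, taken as the difference between the saddle point and the separated molecules. Here we write down a 23.5 kcal/mol barrier at ωB97M-V/def2-TZVP//B3LYP-D3(BJ)/def2-SVP in the gas phase, in enthalpy, above the separated molecules. Going from electronic energy to enthalpy at B3LYP-D3(BJ)/def2-SVP in the gas phase moves the barrier, counted from the separated molecules, by 0.9 kcal/mol: the two values count as about the same.

Free energy comes next, and the board gets a 39.1 kcal/mol barrier at ωB97M-V/def2-TZVP//B3LYP-D3(BJ)/def2-SVP in the gas phase, in free energy (harmonic, 1 atm), above the separated molecules. Going from electronic energy to free energy (harmonic, 1 atm) at B3LYP-D3(BJ)/def2-SVP in the gas phase raises the barrier, counted from the separated molecules, by 16.5 kcal/mol. Treating the low modes separately brings us to a 39.6 kcal/mol barrier at ωB97M-V/def2-TZVP//B3LYP-D3(BJ)/def2-SVP in the gas phase, in free energy (low modes after Grimme, 1 atm), above the separated molecules. Going back to the harmonic treatment and turning to the other standard state, we reach a 37.2 kcal/mol barrier at ωB97M-V/def2-TZVP//B3LYP-D3(BJ)/def2-SVP in the gas phase, in free energy (harmonic, 1 M), above the separated molecules. With both changes in place, we arrive at a 37.7 kcal/mol barrier at ωB97M-V/def2-TZVP//B3LYP-D3(BJ)/def2-SVP in the gas phase, in free energy (low modes after Grimme, 1 M), above the separated molecules.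

Now to where the step leads. The path ends with a reaction energy of 2.7 kcal/mol at ωB97M-V/def2-TZVP//B3LYP-D3(BJ)/def2-SVP in the gas phase, in electronic energy, between the minima at the two ends of the path. The calculation also has a reaction energy of 9.8 kcal/mol at B3LYP-D3(BJ)/def2-SVP in the gas phase, in electronic energy, between the minima at the two ends of the path. The two sides have a reaction energy of -4.0 kcal/mol at ωB97M-V/def2-TZVP//B3LYP-D3(BJ)/def2-SVP in the gas phase, in electronic energy, between the separate, relaxed molecules of the two sides.

The blind forecast of -7.0 kcal/mol for the reaction energy in electronic energy between the separate, relaxed molecules of the two sides at ωB97M-V/def2-TZVP//B3LYP-D3(BJ)/def2-SVP in the gas phase proved 3.0 kcal/mol too low.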